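Which bonds have to be made and broken in the step `COC(OC)[C:7]#[N+:4][N-:5][C:8](C)=[O:9]>>COC(OC)[c:7]1[n:4][n:5][c:8](C)[o:9]1`?

The step drawn here, read from left to right, is a ring closure of an N-acyl nitrile imine to a 1,3,4-oxadiazole.

C7-O9 has to be made, and it is the one new bond of the step; no atom leaves its partner, and no bond is broken outright. C8-O9 drops to a single bond, and N5-C8 rises to a double bond. C7-N4 is a triple bond in the reactant and a double bond of the ring once the product is written with localised double bonds. The reactant is an open chain running from C7 through N4 and N5 to C8 and O9, with a formal positive charge on N4 and a formal negative charge on N5. C8 is the carbonyl carbon of an acetyl group on N5, with O9 as its oxygen. C7 carries a dimethoxymethyl group, a carbon with one hydrogen and two methoxy groups. The product is a neutral five-membered ring, the oxadiazole, in which O9 is bonded to both C7 and C8.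

Reaction energies are differences between the reactant and the product, each at its lowest located minimum; electronic energies in the gas phase are used throughout; one set of geometries, optimised at B3LYP-D3(BJ)/def2-SVP, serves both levels. For this step the calculation gives a reaction energy of -34.0 kcal/mol at B3LYP-D3(BJ)/def2-SVP and of -42.3 kcal/mol at ωB97M-V/def2-TZVP: the reaction energy shifts by -8.3 kcal/mol. In this class, with 134 steps counted, the median shift is -8.9 kcal/mol and eight of ten fall between -9.7 kcal/mol and -8.1 kcal/mol; this step, one of those counted, lies inside that span. Given a further step of the class, take 8.9 kcal/mol off the value at B3LYP-D3(BJ)/def2-SVP, and the result estimates that step's reaction energy at ωB97M-V/def2-TZVP, give or take 0.8 kcal/mol (how far that span reaches from its median); such a margin covers the move from one level to the other and says nothing of the error left at the second. Worked on this step, -34.0 kcal/mol less 8.9 kcal/mol makes -42.9 kcal/mol, where ωB97M-V/def2-TZVP gives -42.3 kcal/mol, 0.6 kcal/mol away, inside the margin.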